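`C[C:8]1(C)[C:3](=O)[CH:2]=[C:9]1c1ncco1`

Around the reacting atoms of this ring ketone the groups are easy to place: C8 carries two methyl groups, C9 carries an oxazole ring, joined through the carbon between its nitrogen and oxygen, and C2 carries one hydrogen. The reaction as drawn is `C[C:8]1(C)[C:3](=O)[CH:2]=[C:9]1c1ncco1>>C[C:8](C)=[C:9](c1ncco1)[CH:2]=[C:3]=O`. The step drawn here, read from left to right, is an electrocyclic ring opening of a cyclobutenone to a vinylketene. The starting molecule has a four-membered ring made of C3, C2, C9 and C8. C3 is the carbonyl carbon, bonded directly to C8, and C2-C9 is the double bond of the ring. The product is an open chain. In the step, C3-C8 breaks. C3-C2 rises to a double bond, which leaves C3 with double bonds to C2 and to its oxygen. C9-C8 rises to a double bond, placing the two methyl groups and the oxazole ring at the two ends of an alkene. C2-C9 drops to a single bond, and this single bond links the alkene to the ketene. Barriers are told in electronic energy, at B3LYP-D3(BJ)/def2-SVP; as its zero a barrier has the reactant at its lowest located minimum; nothing was optimised in a solvent model: the gas-phase geometries are kept, and the energy in such a model is computed on them as they are. This step has a barrier of 28.6 kcal/mol in the gas phase and one of 30.0 kcal/mol in a conductor-like polarizable continuum model of acetonitrile: a change of +1.4 kcal/mol. Taking the 919 counted steps of the class together, a median shift of +1.4 kcal/mol is found, and a span of +0.4 kcal/mol to +2.1 kcal/mol for eight of ten; this step is one of the counted; it lies within that span. Where a further step of this class comes in, the barrier in the conductor-like model of acetonitrile is estimated as the one in the gas phase plus 1.4 kcal/mol; the margin on that is 1.0 kcal/mol (so far does the span reach from its median); the margin speaks of the shift alone and leaves open whether the continuum model is right; at 1.0 kcal/mol the margin is over half of the median's 1.4 kcal/mol: the rule says which way the barrier shifts rather than how far. Put to this step, the rule gives 28.6 kcal/mol plus 1.4 kcal/mol, or 30.0 kcal/mol: to the tenth the barrier computed in the conductor-like model of acetonitrile; with nothing added the gap would be 1.4 kcal/mol.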